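Put yourself where the forecaster stood. It could see the structures, the bonds that change, the level, the medium and what was asked, but no number of the calculation. Here is what it had in front of it, and what you have in front of you: `[N:3]([C@H](C)c1ccc(cc1)O)(CCCc1c2c([nH]c1-c1cccc(Br)c1)cccc2)CCC[CH2:5][Br:8]>>[C@H](C)([N+:3]1(CCCc2c3c(cccc3)[nH]c2-c2cccc(c2)Br)CCC[CH2:5]1)c1ccc(cc1)O.[Br-:8]`. In kind, the step is a displacement of bromide by an amine of the same chain, which closes a ring.

What can you read off the drawing? In the reactant, N3 carries three carbon groups, and C5 is the terminal carbon of a four-carbon arm on N3, bonded to Br8. N3-C5 forms and C5-Br8 breaks, so a neutral molecule gives a cation and a bromide anion. The new ring holds five atoms.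

How high should the barrier be? The forecaster reasoned that nothing in the gas phase would ease the developing charges. It expected this to raise the barrier and to make the transition state late. The forecaster expected the five-membered closure and the bromide leaving group to lower the barrier. It thought the branched benzylic group and the long indolylpropyl arm on N3 would hinder the attack. From this balance the forecaster inferred a figure for the barrier.

And the lengths? The forecaster reasoned that a late transition state would show C5-Br8 stretched well beyond its normal length, and that N3-C5 would be fairly short.

Now you can open the calculation. The origin of energies and coordinates is a neural network potential, OrbMol v2. The zero is the minimum at the start of the path, in gas-phase electronic energy.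

So how high is the climb? The calculation shows a barrier of 23.0 kcal/mol, and the blind guess of 25.0 kcal/mol for the barrier turned out 2.0 kcal/mol too high. Set the products beside the reactant and you have a reaction energy of 1.5 kcal/mol, from one end of the path to the other, where the products lie together as an ion pair. The barrier rests on a single starting conformer.

Next, the two changing bonds. The bond orders are Wiberg's, from GFN2-xTB. At the transition state you read a bond order of 0.29 for N3-C5 at the saddle and a bond order of 0.59 for C5-Br8. These bond orders put the transition state earlier than the late one the forecaster expected.

Now the lengths. For the new bond, the product ring has an N3-C5 separation of 1.51 Å at the product end, and the transition state shows N3-C5 of length 2.09 Å at the saddle. The forecast of 2.05 Å for N3-C5 proved 0.04 Å too short.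

What about C5-Br8? The reactant has C5-Br8 measuring 1.96 Å at the path's reactant end, and the optimised transition state has C5-Br8 measuring 2.44 Å at the saddle point. The forecast of 2.60 Å for C5-Br8 turned out 0.16 Å too long. The potential imitates ωB97M-V in def2-TZVPD. The reaction energy is uphill only because nothing solvates the ions in the gas phase: in a polar solvent such a ring closure runs downhill, to the ammonium salt.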